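`COC[C-:8]([CH:2]=[CH2:4])[N+:1]#[C:9]C>>COC[C:8]1=[CH:2][CH2:4][C:9](C)=[N:1]1`

`CO[C-:8]([CH:2]=[CH2:4])[N+:1]#[C:9]C>>CO[C:8]1=[CH:2][CH2:4][C:9](C)=[N:1]1`

The two reactions shown share their class: either one, taken from left to right as drawn, is a 1,5-electrocyclisation of a C-vinyl nitrile ylide.

Both reactions share one skeleton. On the left-hand side stands an open chain: C8, formally negative, carries a vinyl group made up of C2 and C4 and is bonded to N1, formally positive, and N1 is triple-bonded to C9, which bears a methyl group. The right-hand side of each reaction is an uncharged five-membered ring with one nitrogen. Its new bond is C4-C9, which closes the ring between the end of the vinyl group and the nitrile carbon. C8-C2 rises to a double bond and C2-C4 drops to a single bond; C9-N1, triple on the left-hand side, is double on the right-hand side. No bond is lost outright. The changed group is on C8 on both sides, an atom whose bonds change: the methoxymethyl member has a methylene carbon bonded to C8, with the oxygen one atom further off, and the methoxy member has the oxygen itself bonded to C8.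

A reaction energy is, for both members, the difference between the reactant and the product, each at its lowest located minimum, left-hand side subtracted from right-hand side; which member has the lower, that is the more negative, reaction energy is said only for differences above 1.0 kcal/mol; the structures of reactants and products were optimised once, at B3LYP-D3(BJ)/def2-SVP, and both levels use them; gas phase and electronic energy are common to the four reaction energies.

For the reaction energy at B3LYP-D3(BJ)/def2-SVP the calculation returns -41.2 kcal/mol for the methoxymethyl member and -45.8 kcal/mol for the methoxy member; the two differ by 4.6 kcal/mol, with the methoxy member the lower.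

At B3LYP-D3(BJ)/def2-TZVP the reaction energy of the methoxymethyl member is -40.9 kcal/mol and that of the methoxy member -44.8 kcal/mol; the two differ by 3.9 kcal/mol, with the methoxy member the lower.

Run the methoxy member's reaction forwards and the methoxymethyl member's backwards, on paper: the energy of that exchange is the methoxy member's reaction energy less the methoxymethyl member's.

Between B3LYP-D3(BJ)/def2-SVP and B3LYP-D3(BJ)/def2-TZVP the shifts in reaction energy are +0.3 kcal/mol for the methoxymethyl member, +1.0 kcal/mol for the methoxy member; the difference was -4.6 kcal/mol and becomes -3.9 kcal/mol: a change of 0.7 kcal/mol.

From 108 reactions of this class 121 pairs were formed and counted: the median sizes are 1.3 kcal/mol for the shift of a reaction energy and 0.2 kcal/mol for the change of a difference; in eight pairs out of ten the change stays at 0.6 kcal/mol or less; of 82 pairs with a lower member at B3LYP-D3(BJ)/def2-SVP, that member is still the lower at B3LYP-D3(BJ)/def2-TZVP in 80, the other one in none, and the call is too close in 2; this pair is one of the pairs counted for the class.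

If a further pair from the class is to be judged, the difference at B3LYP-D3(BJ)/def2-SVP is kept as the estimate at B3LYP-D3(BJ)/def2-TZVP, with 0.6 kcal/mol either way covering eight cases out of ten; the lower member stays the lower in 80 of 82 pairs that can be ranked; single reaction energies are shifted at least twice as much, 1.3 kcal/mol against 0.2 kcal/mol in the median; what is measured is the change of level, not the error of either level.

This pair: a change of 0.7 kcal/mol in the difference, outside the 0.6 kcal/mol that covers eight pairs in ten; the methoxy member stays the lower member, at B3LYP-D3(BJ)/def2-SVP and at B3LYP-D3(BJ)/def2-TZVP.

How often such an estimate holds was counted on some computed cases of the class; for further cases it may hold less often.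

With the geometries unchanged, a better level, ωB97M-V/def2-TZVP, gives reaction energies of -51.5 kcal/mol for the methoxymethyl member and -54.4 kcal/mol for the methoxy member.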